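Start from the drawing: `Cc1ccc(C(C)(C)[S@H+:2][SiH2-:4])cc1>>Cc1ccc(C(C)(C)[S:2][SiH3:4])cc1`. On the left, S2 carries three things: H2, Si4, and a carbon that holds two methyl groups and a benzene ring, with a further methyl group on the ring at the opposite position. Si4 has two hydrogens of its own beside its bond to S2. The formal charges sit on the reacting pair, plus on S2 and minus on Si4. On the right both charges are gone, and the former H2 stands on Si4, which now holds three hydrogens. So Si4-H2 forms and S2-H2 breaks; the carbon with its ring stays on S2 on both sides.

As drawn, from left to right, this step is a shift of a hydrogen from sulfur to silicon in the Lewis adduct of a silylene with a single thiol molecule, the second half of the insertion into the S-H bond, computed in the gas phase.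

The saddle point and the minima on both sides were optimised at B3LYP-D3(BJ)/def2-SVP in gas phase, the geometry's own level. Every other level here is a single point on those structures; in a level's name, the part behind the double slash names the level of the geometry. How high is the barrier for this hydrogen shift at the geometry's own level? What does each other level give for this saddle point, and how far does each value stand from the first? And what becomes of the reaction energy?

Energies are given in electronic energy at B3LYP-D3(BJ)/def2-SVP in the gas phase and a barrier is counted from the reactant at its lowest located minimum, unless something else is named. The passage of H2 from S2 to Si4 comes with a barrier of 18.1 kcal/mol at B3LYP-D3(BJ)/def2-SVP in the gas phase, in electronic energy, above the reactant at its lowest located minimum. Now the basis set changes and the rest of the level stays: single points on those geometries give a barrier of 19.2 kcal/mol at B3LYP-D3(BJ)/def2-TZVP//B3LYP-D3(BJ)/def2-SVP in the gas phase, in electronic energy, above the reactant at its lowest located minimum. Next comes another functional with the basis set of the geometry's own level, which gives a barrier of 18.0 kcal/mol at PBE0-D3(BJ)/def2-SVP//B3LYP-D3(BJ)/def2-SVP in the gas phase, in electronic energy, above the reactant at its lowest located minimum. The last level differs in functional and in basis set, and it gives a barrier of 20.5 kcal/mol at ωB97X-D/def2-TZVP//B3LYP-D3(BJ)/def2-SVP in the gas phase, in electronic energy, above the reactant at its lowest located minimum.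

Now the whole step, from reactant to product, in the same order of levels. The geometry's own level gives a reaction energy of -42.3 kcal/mol at B3LYP-D3(BJ)/def2-SVP in the gas phase, in electronic energy, between the reactant and the product, each at its lowest located minimum. With the basis set changed, single points on the same geometries give a reaction energy of -42.6 kcal/mol at B3LYP-D3(BJ)/def2-TZVP//B3LYP-D3(BJ)/def2-SVP in the gas phase, in electronic energy, between the reactant and the product, each at its lowest located minimum. With the other functional, the step comes to a reaction energy of -42.9 kcal/mol at PBE0-D3(BJ)/def2-SVP//B3LYP-D3(BJ)/def2-SVP in the gas phase, in electronic energy, between the reactant and the product, each at its lowest located minimum. The last level gives a reaction energy of -45.5 kcal/mol at ωB97X-D/def2-TZVP//B3LYP-D3(BJ)/def2-SVP in the gas phase, in electronic energy, between the reactant and the product, each at its lowest located minimum.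

Back to the barrier, and to how far each level stands from the geometry's own value. For the change of basis set, going from B3LYP-D3(BJ)/def2-SVP to B3LYP-D3(BJ)/def2-TZVP//B3LYP-D3(BJ)/def2-SVP, in electronic energy in the gas phase, raises the barrier, counted from the reactant at its lowest located minimum, by 1.1 kcal/mol. For the change of functional, going from B3LYP-D3(BJ)/def2-SVP to PBE0-D3(BJ)/def2-SVP//B3LYP-D3(BJ)/def2-SVP, in electronic energy in the gas phase, moves the barrier, counted from the reactant at its lowest located minimum, by 0.1 kcal/mol: the two values count as about the same. For the level that differs in functional and in basis set, going from B3LYP-D3(BJ)/def2-SVP to ωB97X-D/def2-TZVP//B3LYP-D3(BJ)/def2-SVP, in electronic energy in the gas phase, raises the barrier, counted from the reactant at its lowest located minimum, by 2.4 kcal/mol.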